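Student: When someone quotes a barrier for this cycloaddition, how far does the number depend on the level it was taken at?

Tutor: Let us begin with the molecules as drawn. The first partner is `Cl[C:6]#[N+:2][O-:8]`, a chain of three reacting atoms: C6 carries a chlorine and is triply bonded to N2, N2 has a formal positive charge, and O8 at the end has a formal negative charge. The second partner is `CCO[C:1]1=[CH:7]C(=O)CCC1`, a six-membered carbon ring. In it C1 bears an ethoxy group and is doubly bonded to C7, and C7 carries a hydrogen and sits next to the ketone carbon. The product is `CCO[C@@:1]12CCCC(=O)[C@@H:7]1[O:8][N:2]=[C:6]2Cl`. Reading the two sides against each other, two bonds form: C6-C1 is a new bond, and O8-C7 is a new bond as well. C6-N2 drops to a double bond, and C1-C7 drops to a single bond. The product thus holds a new five-membered ring joined to the old six-membered one along C1-C7, with the ethoxy group still on C1 and the chlorine still on C6. At the saddle point the reacting atoms form a ring of five atoms.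

The saddle point and the minima on both sides of it were optimised at B3LYP-D3(BJ)/def2-SVP in the gas phase. Each of the other levels is a single point on those geometries. Before any energy, the convention: what follows is electronic energy at B3LYP-D3(BJ)/def2-SVP in the gas phase wherever nothing else is named, with each barrier counted from the complex of the two partners.

Now your question splits into smaller ones. What does leaving out the dispersion term from the geometry's own level do to the barrier? What does going to another level with another basis set do? And how high is the barrier in each case?

The shifts come before the barriers. To start with the nearest name, set against B3LYP-D3(BJ)/def2-SVP, B3LYP/def2-SVP//B3LYP-D3(BJ)/def2-SVP raises the barrier, counted from the complex of the two partners, by 3.5 kcal/mol, both in electronic energy in the gas phase. Next in line, set against B3LYP-D3(BJ)/def2-SVP, PBE0-D3(BJ)/def2-TZVP//B3LYP-D3(BJ)/def2-SVP raises the barrier, counted from the complex of the two partners, by 1.2 kcal/mol, both in electronic energy in the gas phase. Then come two levels that share a name up to the basis set. For the one, set against B3LYP-D3(BJ)/def2-SVP, ωB97X-D/6-311+G(d,p)//B3LYP-D3(BJ)/def2-SVP raises the barrier, counted from the complex of the two partners, by 3.2 kcal/mol, both in electronic energy in the gas phase. For the other, set against B3LYP-D3(BJ)/def2-SVP, ωB97X-D/def2-SVP//B3LYP-D3(BJ)/def2-SVP raises the barrier, counted from the complex of the two partners, by 4.1 kcal/mol, both in electronic energy in the gas phase.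

With the shifts in hand, here are the heights themselves in that same order of names: on the geometries optimised at B3LYP-D3(BJ)/def2-SVP, the saddle point's and those of the minima on both sides, the barrier in electronic energy above the complex of the two partners in the gas phase comes to 16.0 kcal/mol at B3LYP-D3(BJ)/def2-SVP, 19.6 kcal/mol at B3LYP/def2-SVP, 17.2 kcal/mol at PBE0-D3(BJ)/def2-TZVP, 19.3 kcal/mol at ωB97X-D/6-311+G(d,p) and 20.1 kcal/mol at ωB97X-D/def2-SVP.

How does the energy of the whole step look across these names? At the geometry's own level the calculation finds a reaction energy in electronic energy between the minima at the two ends of the path at B3LYP-D3(BJ)/def2-SVP in the gas phase that comes to -29.0 kcal/mol. Beside it stands a reaction energy in electronic energy between the minima at the two ends of the path at B3LYP/def2-SVP//B3LYP-D3(BJ)/def2-SVP in the gas phase that comes to -25.8 kcal/mol. The third name yields a reaction energy in electronic energy between the minima at the two ends of the path at PBE0-D3(BJ)/def2-TZVP//B3LYP-D3(BJ)/def2-SVP in the gas phase that comes to -34.2 kcal/mol. The fourth has a reaction energy in electronic energy between the minima at the two ends of the path at ωB97X-D/6-311+G(d,p)//B3LYP-D3(BJ)/def2-SVP in the gas phase that comes to -37.0 kcal/mol. The list closes with a reaction energy in electronic energy between the minima at the two ends of the path at ωB97X-D/def2-SVP//B3LYP-D3(BJ)/def2-SVP in the gas phase that comes to -36.2 kcal/mol.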